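Bonds to make and break, read off `CO[C:8](=[O:7])[CH-:1][N+:4]#[C:6]c1cccc(C(F)(F)F)c1>>CO[c:8]1[o:7][c:6](-c2cccc(C(F)(F)F)c2)[n:4][cH:1]1`: C6-O7 is the one new bond, and no bond is broken outright. The step drawn here, read from left to right, is a ring closure of a C-acyl nitrile ylide to an oxazole.

The reactant holds one ring, the benzene ring on C6, and two formal charges: C1 is the negative end, with one hydrogen on it, and N4 is the positive centre. N4 stands between C1 and C6, joined to C1 by a single bond and to C6 by a triple bond. The benzene ring carries a trifluoromethyl group meta to C6. C1 is also bonded to C8, the carbonyl carbon of a methyl ester: C8 has a double bond to O7 and a single bond to the methoxy oxygen. Counting along the chain from O7 through C8, C1 and N4 to C6 gives five atoms, so joining the two ends closes a five-membered ring. In the drawn product that ring is the oxazole, with O7 between C6 and C8. Written with localised bonds, C1-C8 rises to a double bond, C8-O7 drops to a single bond, and C6-N4 drops to a double bond. C6 now bears the aryl ring, C8 the methoxy group and C1 its hydrogen, and the formal charges are gone.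

Electronic energies in the gas phase, barriers from the reactant at its lowest located minimum; both levels on geometries from B3LYP-D3(BJ)/def2-SVP. The barrier of this step: 7.5 kcal/mol at M06-2X/def2-TZVP; 6.2 kcal/mol at ωB97M-V/def2-TZVP; the move, -1.3 kcal/mol. The moves of 53 steps computed alike in its class have the median -1.9 kcal/mol; eight of ten moves range from -3.2 kcal/mol to -1.3 kcal/mol: this step lies at the upper edge of that span. The barrier at M06-2X/def2-TZVP with the class's median added came within 1.3 kcal/mol of the barrier at ωB97M-V/def2-TZVP in eight of ten or more of these steps: allow for as much on a next step of the class. If nothing is added, this step's barrier at M06-2X/def2-TZVP is 1.3 kcal/mol off the one at ωB97M-V/def2-TZVP; the sum with the median, 5.6 kcal/mol, is 0.6 kcal/mol off, within the allowance. This step belongs to the 53 steps counted.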